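The bonds that have to change in `O=C[C@H:7]1[CH2:2][c:8]2cccc[c:3]21>>O=C/[CH:7]=[c:3]1/cccc[c:8]1=[CH2:2]` are C7-C2, C7-C3 and C8-C2. C7-C2 breaks, C7-C3 rises to a double bond, and C8-C2 rises to a double bond. No new pair of atoms gets joined: one bond goes, and two existing single bonds gain a second bond.

The left side is a four-membered ring made of C7, C2, C8 and C3, fused to a six-membered ring drawn as a benzene ring, with C3 and C8 as the two shared atoms. C7 carries a hydrogen and the formyl group, and it is a stereocentre. C2 is a plain methylene carbon, bonded to C7 and C8. C7-C2 is the one bond of the four-membered ring with neither end in the six-membered ring.

Cut that bond and the four-membered ring is gone, leaving one ring where there were two. C7 stays attached to C3 and C2 stays attached to C8, and each of these pairs then shares a double bond. The six-membered ring on the right no longer has the benzene pattern: C3 and C8 each carry an exocyclic double bond, and the other four ring carbons hold the two remaining ring double bonds. C2 ends as a methylene end. C7 keeps its hydrogen and its formyl group, but it is now an alkene carbon, and the stereocentre is gone. The formyl group stays out of the list of changing bonds, yet on the right its carbon-oxygen double bond stands at the head of an unbroken run of alternating double and single bonds through C7, C3, C8 and C2.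

No structure was relaxed in a solvent: each number there rests on single points at the gas-phase geometries and is set against the gas phase; energies are electronic, at B3LYP-D3(BJ)/def2-SVP, the barrier counted from the minimum at the reactant end of the path; 0.5 kcal/mol or less counts as about the same. The calculation finds a barrier of 31.8 kcal/mol in the gas phase for opening the four-membered ring. Acetonitrile lowers the barrier by 1.9 kcal/mol in the conductor-like model and lowers it by 0.7 kcal/mol in SMD. Toluene lowers the barrier by 1.0 kcal/mol in the conductor-like model and leaves it unchanged to the tenth of a kcal/mol in SMD: the second counts as about the same as in the gas phase. Of the two solvents in the conductor-like model, acetonitrile gives the lower barrier, by 0.9 kcal/mol. The charges are IAO charges. The labelled atoms are C7, which bears the formyl group, the methylene carbon C2, and the ring-fusion carbons C3 and C8; C7-C2 breaks, while C7-C3 and C8-C2 rise to double bonds. Signs aside, the labelled atoms bear about as much charge at the transition state as at the reactant end of the path. Take 100 steps computed alike whose labelled atoms bear about as much charge, signs aside, at the transition state: acetonitrile in the conductor-like model lowers the barrier in 51 of them, leaves it about the same in 33 and raises it in 16; this step is among the 51 with the lower barrier; in SMD acetonitrile lowers this step's barrier.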